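A: Here is the step as drawn: `C[N@+:6](c1cccc([N+](=O)[O-])c1)([CH2:5][C:7]#[CH:1])[O-:9]>>C[N:6](c1cccc([N+](=O)[O-])c1)[O:9][CH:1]=[C:7]=[CH2:5]`. On the left, N6 bears a formal positive charge and four groups: a methyl group, a phenyl ring with a nitro group in the meta position, O9 with a formal negative charge, and the methylene carbon C5. C5 leads on to the alkyne carbon C7, and the terminal carbon C1 carries one hydrogen.

B: And across the arrow?

A: C1-O9 forms and C5-N6 breaks. O9 stays on N6, and on the right neither atom bears a formal charge. C7-C5 gains double-bond character. C1-C7, a triple bond on the left, is a double bond on the right, with C7 at the centre of the allene.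

A: As drawn, from left to right, this step is a [2,3] shift of propargylamine N-oxides to O-allenyl hydroxylamines.

B: How high is the saddle point on the way? Which of several numbers do you call the barrier, and how far does that number move with the kind of energy, the level and the medium?

A: Let us fix the terms. The setting, unless another is named: electronic energy, ωB97M-V/def2-TZVP//B3LYP-D3(BJ)/def2-SVP, the gas phase, with a barrier measured from the reactant at its lowest located minimum. The calculation gives a barrier of 22.6 kcal/mol in electronic energy above the reactant at its lowest located minimum at ωB97M-V/def2-TZVP//B3LYP-D3(BJ)/def2-SVP in the gas phase.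

B: Same saddle point, other kinds of energy?

A: Zero-point energy gives a barrier of 21.0 kcal/mol in electronic energy with zero-point energy above the reactant at its lowest located minimum at ωB97M-V/def2-TZVP//B3LYP-D3(BJ)/def2-SVP in the gas phase. Enthalpy gives a barrier of 21.0 kcal/mol in enthalpy above the reactant at its lowest located minimum at ωB97M-V/def2-TZVP//B3LYP-D3(BJ)/def2-SVP in the gas phase.

B: What exactly is the free energy of activation?

A: It is the reversible work of carrying a mole of molecules from the starting well up to the saddle point at fixed temperature and pressure, with the motion along the reaction coordinate left out. Harmonic modes give a barrier of 20.7 kcal/mol in free energy (harmonic, 1 atm) above the reactant at its lowest located minimum at ωB97M-V/def2-TZVP//B3LYP-D3(BJ)/def2-SVP in the gas phase. Treating the low modes after Grimme gives a barrier of 20.9 kcal/mol in free energy (low modes after Grimme, 1 atm) above the reactant at its lowest located minimum at ωB97M-V/def2-TZVP//B3LYP-D3(BJ)/def2-SVP in the gas phase.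

B: And the standard state?

A: With harmonic modes the other standard state gives a barrier of 20.7 kcal/mol in free energy (harmonic, 1 M) above the reactant at its lowest located minimum at ωB97M-V/def2-TZVP//B3LYP-D3(BJ)/def2-SVP in the gas phase. With the low modes after Grimme it gives a barrier of 20.9 kcal/mol in free energy (low modes after Grimme, 1 M) above the reactant at its lowest located minimum at ωB97M-V/def2-TZVP//B3LYP-D3(BJ)/def2-SVP in the gas phase.

B: Now keep the geometries and change the method.

A: With the saddle point and the minima on both sides kept as optimised at B3LYP-D3(BJ)/def2-SVP, the barrier in electronic energy above the reactant at its lowest located minimum in the gas phase comes to 12.8 kcal/mol at B3LYP-D3(BJ)/def2-SVP, 23.6 kcal/mol at M06-2X/6-311+G(d,p), 23.7 kcal/mol at M06-2X/def2-TZVP, 19.1 kcal/mol at ωB97X-D/def2-SVP and 22.6 kcal/mol at ωB97M-V/def2-TZVP.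

B: What are the shifts against the level of the geometries?

A: Set against B3LYP-D3(BJ)/def2-SVP, M06-2X/6-311+G(d,p)//B3LYP-D3(BJ)/def2-SVP raises the barrier, counted from the reactant at its lowest located minimum, by 10.8 kcal/mol; both barriers are in electronic energy in the gas phase. Likewise, set against B3LYP-D3(BJ)/def2-SVP, M06-2X/def2-TZVP//B3LYP-D3(BJ)/def2-SVP raises the barrier, counted from the reactant at its lowest located minimum, by 10.9 kcal/mol; both barriers are in electronic energy in the gas phase. In the same comparison, set against B3LYP-D3(BJ)/def2-SVP, ωB97X-D/def2-SVP//B3LYP-D3(BJ)/def2-SVP raises the barrier, counted from the reactant at its lowest located minimum, by 6.3 kcal/mol; both barriers are in electronic energy in the gas phase.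

B: What happens when a continuum surrounds the molecule?

A: Going from the gas phase to a conductor-like polarizable continuum model of acetonitrile at B3LYP-D3(BJ)/def2-SVP, in electronic energy, raises the barrier, counted from the reactant at its lowest located minimum, by 1.6 kcal/mol. Next, going from the gas phase to the SMD (solvation model based on density) continuum model of acetonitrile at B3LYP-D3(BJ)/def2-SVP, in electronic energy, moves the barrier, counted from the reactant at its lowest located minimum, by 0.9 kcal/mol: the two values count as about the same. For the other solvent, going from the gas phase to the SMD (solvation model based on density) continuum model of toluene at B3LYP-D3(BJ)/def2-SVP, in electronic energy, moves the barrier, counted from the reactant at its lowest located minimum, by 0.5 kcal/mol: the two values count as about the same.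

B: Where does the step lead?

A: The step has a reaction energy that comes to -27.7 kcal/mol in electronic energy between the minima at the two ends of the path at B3LYP-D3(BJ)/def2-SVP in the gas phase. It also has a reaction energy that comes to -19.2 kcal/mol in electronic energy between the minima at the two ends of the path at ωB97M-V/def2-TZVP//B3LYP-D3(BJ)/def2-SVP in the gas phase.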